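`C[C:2](=O)[O:5]/[CH:6]=[CH:9]\[CH:8]=[N:7]\c1cccc([N+](=O)[O-])c1`

Two groups stand at the ends of the reacting chain as drawn, an acetyl group on O5 and a phenyl ring on N7 that carries a nitro group meta to that nitrogen: `C[C:2](=O)[O:5]/[CH:6]=[CH:9]\[CH:8]=[N:7]\c1cccc([N+](=O)[O-])c1>>C[C:2](=O)[N:7](c1cccc([N+](=O)[O-])c1)/[CH:8]=[CH:9]\[CH:6]=[O:5]`. As drawn, from left to right, this step is a 1,5-shift of an acyl group from oxygen to nitrogen.

The reactant is an ester of acetic acid whose alcohol part is an enol: O5 is bonded to the carbonyl carbon C2 and to the vinylic carbon C6. From C6 the chain runs through a double bond to C9, through a single bond to C8, and through a double bond to N7, and this far end is an imine. C6, C9 and C8 each carry one hydrogen, and N7 bears none. O5 and N7 are separated by three carbons, C6, C9 and C8, and C2 is bonded to one of these two end atoms in each structure. The methyl group and the carbonyl oxygen stay on C2 on both sides of the arrow. The aryl ring stays on N7, and its nitro group holds the formal charges of both structures, a plus on the nitro nitrogen and a minus on one of its oxygens.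

One bond forms and one breaks: N7-C2 forms and O5-C2 breaks. The four bonds of the chain between O5 and N7 each change their order as drawn: C6-O5 rises to a double bond, C9-C6 drops to a single bond, C8-C9 rises to a double bond and N7-C8 drops to a single bond. New in the product are an amide at one end and an aldehyde at the other: N7 now bears the acetyl group, the aryl ring and C8, and C6 now carries O5 as its carbonyl oxygen.

On geometries from B3LYP-D3(BJ)/def2-SVP throughout: electronic energies in the gas phase, with barriers from the reactant at its lowest located minimum. From M06-2X/def2-TZVP to ωB97M-V/def2-TZVP this step's barrier goes from 18.8 kcal/mol to 17.0 kcal/mol: by -1.8 kcal/mol. The class's own record, 96 steps computed alike: a median move of -0.8 kcal/mol, eight of ten from -1.8 kcal/mol to -0.5 kcal/mol: this step lies at the lower edge of that span. Add the class's median to a barrier at M06-2X/def2-TZVP: in eight of ten or more of these steps the sum lay within 1.0 kcal/mol of the barrier at ωB97M-V/def2-TZVP; on a next step of the class allow for as much. For this step the sum is 18.0 kcal/mol and the barrier at ωB97M-V/def2-TZVP 17.0 kcal/mol: 1.0 kcal/mol apart, within the allowance; without the median added the miss is 1.8 kcal/mol; this step is one of the 96 steps counted.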